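A methyl group on a positively charged nitrogen and a negatively charged carbon double-bonded to a second nitrogen are the reacting ends of `[H]/N=[C-:4]/[CH:5]=[CH:7]\[N+:8](=[CH2:9])[CH3:3]>>[H]/N=[C:4](/[CH:5]=[CH:7]\[N:8]=[CH2:9])[CH3:3]`. In this step, as in every member of its class, a carbon-carbon bond forms and a carbon-nitrogen bond breaks; the members are steps that start from one molecule, all from a public data set and recomputed here. In the steps of one class the same bonds change and the same ones share an atom; the members have at most 10 non-hydrogen atoms.

In the reactant, C4 carries the negative formal charge, has no hydrogen of its own, and is double-bonded to a nitrogen bearing one hydrogen. C5 and C7, each with one hydrogen, are joined by a double bond drawn cis, with C4 on one end and N8 on the other. The two charged atoms are therefore on the same side of that bond and are separated by those two carbons. N8 carries the positive formal charge and holds three carbons: C7, the methyl carbon C3 and the methylene carbon C9, the last by a double bond. The change is a shift of the methyl group from nitrogen to carbon: C3-N8 breaks and C3-C4 forms in the same step. Both formal charges are gone in the product, where C4 bears the methyl group through the new bond and N8, now neutral, bears C7 and C9.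

The geometries come from B3LYP-D3(BJ)/def2-SVP; the barriers, electronic energies in the gas phase, count from the minimum at the reactant end of the path. This step's barrier reads 38.6 kcal/mol at B3LYP-D3(BJ)/def2-SVP and 41.8 kcal/mol at ωB97M-V/def2-TZVP, a move by +3.2 kcal/mol. In its class, 155 steps computed alike, the same change comes to +0.3 kcal/mol in the median and to between -5.1 kcal/mol and +6.3 kcal/mol in eight of ten: this step lies inside that span. A small median move, +0.3 kcal/mol: the allowance is what to mind; what carries over to a next step computed alike is the barrier at B3LYP-D3(BJ)/def2-SVP plus the class's median, with an allowance of 6.0 kcal/mol, as an estimate of the barrier at ωB97M-V/def2-TZVP: eight of ten or more of the counted steps lay inside. Two distances for this step: 3.2 kcal/mol between its barriers at B3LYP-D3(BJ)/def2-SVP and at ωB97M-V/def2-TZVP as they stand, 2.9 kcal/mol once the median is added (38.9 kcal/mol): the latter is within the allowance. The 155 steps counted include this step.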